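Start with what you can read off the drawing, `C[C:8](C)=[CH:9][CH2:4][S@:3](C)=[N:7]C(=O)C1CC1>>C[C:8](C)([CH:9]=[CH2:4])[N:7](C(=O)C1CC1)[S:3]C`: C8 carries two methyl groups, S3 carries one methyl group, and N7 carries a carbonyl group whose carbon is bonded to a cyclopropane ring. The step drawn here, read from left to right, is a [2,3] rearrangement of an allyl sulfilimine to an N-allyl sulfenamide. What is the molecule on the left? Its centre is the sulfur atom S3, which has three partners: the methyl group, N7 through a double bond, and the methylene carbon C4. C4 has two hydrogens and is bonded to C9, C9 has one hydrogen, and C9 is double-bonded to C8. What is the molecule on the right? Its centre is the nitrogen atom N7, which has three partners: the carbonyl carbon, S3 and C8. S3 now has two partners, N7 and its methyl group, and C8 now bears a vinyl group made up of C9 and C4. Which bonds are new, and which are gone? C8-N7 is the new bond, and C4-S3 is lost. C9-C4 rises to a double bond, and C8-C9 drops to a single bond. The sulfur-nitrogen bond, drawn double on the left, is drawn single on the right. By reaction energy is meant the difference between the reactant and the product, each at its lowest located minimum; the comparison is of electronic energies in the gas phase; both levels are run on one set of geometries, from B3LYP-D3(BJ)/def2-SVP. From B3LYP-D3(BJ)/def2-SVP to B3LYP-D3(BJ)/def2-TZVP this step's reaction energy goes from -17.2 kcal/mol to -7.9 kcal/mol: the reaction energy shifts by +9.3 kcal/mol. Among the 70 steps counted for this class, the shift has a median of +8.7 kcal/mol, eight of ten from +7.9 kcal/mol to +9.6 kcal/mol; this step is among those counted and lies inside that span. Given a further step of the class, the reaction energy at B3LYP-D3(BJ)/def2-TZVP is estimated as the one at B3LYP-D3(BJ)/def2-SVP plus 8.7 kcal/mol, with a margin of 0.9 kcal/mol (how far that span reaches from its median); it is the shift's spread that the margin measures: how near either level comes to the true value is another matter. Applied to this step, the rule turns -17.2 kcal/mol into -8.5 kcal/mol (plus 8.7 kcal/mol), where B3LYP-D3(BJ)/def2-TZVP gives -7.9 kcal/mol; the two values lie 0.6 kcal/mol apart, inside the margin; the rule aside, 9.3 kcal/mol separates the value at B3LYP-D3(BJ)/def2-SVP from the value at B3LYP-D3(BJ)/def2-TZVP.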